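What is the barrier of the step `COC[C:6](=[CH2:3])[CH2:4][O:2][S@@:5](C)=O>>COC[C:6]([CH2:3][S@:5](C)(=O)=[O:2])=[CH2:4]`, and how does its value depend on the way it is counted? The bond C3-S5 forms and the bond C4-O2 breaks. C3-C6 drops to a single bond, C6-C4 rises to a double bond, and O2-S5 rises to a double bond. The sulfur S5 starts on oxygen O2 and ends on carbon C3, the methylene end that carries no oxygen in the reactant, while O2 stays on S5. The methoxymethyl group stays on C6 and the methyl group stays on S5. At the transition state the reacting atoms C3, C6, C4, O2 and S5 form a ring of five atoms. As drawn, from left to right, this step is a [2,3] rearrangement of an allyl sulfinate to an allyl sulfone.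

How high is that saddle point above the reactant? What happens to the number when another kind of energy takes the place of the bare electronic energy? From which minimum does the count begin? And where does the step end?

For all that follows, the level is ωB97M-V/def2-TZVP//B3LYP-D3(BJ)/def2-SVP in the gas phase, the energies are given in electronic energy and a barrier is counted from the reactant at its lowest located minimum, unless something else is named. Starting from the bare electronic energy, the calculation arrives at a 40.0 kcal/mol barrier at ωB97M-V/def2-TZVP//B3LYP-D3(BJ)/def2-SVP in the gas phase, in electronic energy, above the reactant at its lowest located minimum.

Zero-point energy is the vibrational energy that a molecule retains even in its lowest vibrational state. With that term included, the step carries a 38.5 kcal/mol barrier at ωB97M-V/def2-TZVP//B3LYP-D3(BJ)/def2-SVP in the gas phase, in electronic energy with zero-point energy, above the reactant at its lowest located minimum. As a shift, the barrier, counted from the reactant at its lowest located minimum, falls by 1.5 kcal/mol when electronic energy with zero-point energy takes the place of electronic energy at B3LYP-D3(BJ)/def2-SVP in the gas phase.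

Enthalpy comes next, and here the step shows a 38.4 kcal/mol barrier at ωB97M-V/def2-TZVP//B3LYP-D3(BJ)/def2-SVP in the gas phase, in enthalpy, above the reactant at its lowest located minimum. Written as a shift, the barrier, counted from the reactant at its lowest located minimum, falls by 1.6 kcal/mol when enthalpy takes the place of electronic energy at B3LYP-D3(BJ)/def2-SVP in the gas phase.

Free energy is the next kind, and the step then carries a 38.5 kcal/mol barrier at ωB97M-V/def2-TZVP//B3LYP-D3(BJ)/def2-SVP in the gas phase, in free energy (harmonic, 1 atm), above the reactant at its lowest located minimum. The treatment of low modes is the next term to vary, and the computed value is a 38.6 kcal/mol barrier at ωB97M-V/def2-TZVP//B3LYP-D3(BJ)/def2-SVP in the gas phase, in free energy (low modes after Grimme, 1 atm), above the reactant at its lowest located minimum. The standard state closes this series, with a 38.5 kcal/mol barrier at ωB97M-V/def2-TZVP//B3LYP-D3(BJ)/def2-SVP in the gas phase, in free energy (harmonic, 1 M), above the reactant at its lowest located minimum and a 38.6 kcal/mol barrier at ωB97M-V/def2-TZVP//B3LYP-D3(BJ)/def2-SVP in the gas phase, in free energy (low modes after Grimme, 1 M), above the reactant at its lowest located minimum.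

Every barrier so far starts from the reactant at its lowest located minimum. The minimum at the reactant end of the path is a starting point of its own. Counted from there, the step has a 38.7 kcal/mol barrier at ωB97M-V/def2-TZVP//B3LYP-D3(BJ)/def2-SVP in the gas phase, in electronic energy, above the minimum at the reactant end of the path.

Where does the step lead? The step ends with a reaction energy of -10.9 kcal/mol at ωB97M-V/def2-TZVP//B3LYP-D3(BJ)/def2-SVP in the gas phase, in electronic energy, between the minima at the two ends of the path. The calculation also yields a reaction energy of 4.0 kcal/mol at B3LYP-D3(BJ)/def2-SVP in the gas phase, in electronic energy, between the minima at the two ends of the path.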